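`COC(OC)[C@@H:8]1[CH:6]=[C:4](OC)[C:2]1=O`

Start with what sits where. C2 is the carbonyl carbon and carries only its oxygen outside the ring. Next to it, C4 bears a methoxy group. C6 bears just a hydrogen. C8 joins the ring back to C2 and carries a hydrogen plus the dimethoxymethyl group. The ring as drawn has four members, and its one carbon-carbon double bond lies between C4 and C6.

Written out, the step is `COC(OC)[C@@H:8]1[CH:6]=[C:4](OC)[C:2]1=O>>COC(OC)/[CH:8]=[CH:6]\[C:4](OC)=[C:2]=O`.

As drawn, from left to right, this step is an electrocyclic ring opening of a cyclobutenone to a vinylketene.

Now read the two sides against each other. C2-C8 breaks, and that is the one bond lost as drawn. C2-C4 rises to a double bond, so C2 ends up with two double bonds, one to oxygen and one to C4. C6-C8 rises to a double bond. C4-C6 drops to a single bond. Walk along the chain on the right-hand side: the dimethoxymethyl group on C8, a double bond to C6, a single bond to C4, a double bond to C2, a double bond to oxygen. The methoxy group stays on C4 and the dimethoxymethyl group stays on C8. The new double bond between C6 and C8 is drawn cis.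

Next, what one would expect from the structures alone. The forecaster reasoned that losing the four-membered ring would release energy. It thought that the ketene would give some of that back as a fairly high-energy group. It concluded that the step should be close to thermoneutral, and that the transition state should sit central on the path. The forecaster argued that the breaking bond would have to twist to overlap with the pi system, and it judged that this twist should be what costs the activation. The methoxy group on C4 was expected to lower the barrier somewhat, on the mistaken premise that it should stabilise the developing ketene character; an alkoxy group in fact destabilises a ketene. The forecaster guessed a figure for the barrier from these points. The forecaster pictured one pericyclic transition state with no intermediate, so the path should run in one stage.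

Now the path itself. Convention for these notes: what follows is electronic energy at B3LYP-D3(BJ)/def2-SVP in the gas phase wherever nothing else is named, with each barrier counted from the minimum at the reactant end of the path. The bond orders are of Wiberg's kind, in the IAO basis. At each stop there are two things to look at: the energy and the state of the ring bond. The bond to watch is C2-C8, the ring bond that breaks. Along the path, at 23% of the stretch of the path in which the bonds change the electronic energy at B3LYP-D3(BJ)/def2-SVP in the gas phase is 15.6 kcal/mol above the minimum at the reactant end of the path, with C2-C8 at 1.82 Å (bond order 0.75).

Where does the transition state lie? The transition state comes at 69% of the stretch of the path in which the bonds change. The blind forecast that the transition state would be central does not hold: judged by how far the bond changes have come, the transition state is late.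

How high is that climb? The calculation has a barrier in electronic energy above the minimum at the reactant end of the path at B3LYP-D3(BJ)/def2-SVP in the gas phase that comes to 32.4 kcal/mol. Beside it stands a barrier in electronic energy above the minimum at the reactant end of the path at ωB97M-V/def2-TZVP//B3LYP-D3(BJ)/def2-SVP in the gas phase that comes to 36.2 kcal/mol. The blind forecast of 27.0 kcal/mol for the barrier in electronic energy above the minimum at the reactant end of the path at B3LYP-D3(BJ)/def2-SVP in the gas phase lies 5.4 kcal/mol under the calculated value.

What does the breaking ring bond look like at a point in the later part of the stretch? At 77% of the stretch of the path in which the bonds change the electronic energy at B3LYP-D3(BJ)/def2-SVP in the gas phase is 31.8 kcal/mol above the minimum at the reactant end of the path, with C2-C8 at 2.35 Å (bond order 0.24). At 77% of that stretch the path is not yet at its end: the energy there lies 24.3 kcal/mol above the minimum at the product end of the path. The step carries a 7.5 kcal/mol reaction energy in electronic energy between the minima at the two ends of the path at B3LYP-D3(BJ)/def2-SVP in the gas phase. At this level the step runs further uphill than in the blind forecast, which put it close to thermoneutral.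

How many stages do the bond changes take? The blind forecast that the path would run in one stage holds: along the path the bonds change in one stage.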